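`C/[CH:1]=[CH:6]/[CH:3]=[CH:2]/CO.O=C[CH:7]=[CH2:8]`

Student: If a paper quotes a barrier for this cycloaddition, how does the number differ from one level of theory to another?

Tutor: Begin with the ring in which the bonds change. At the saddle point the reacting atoms C1, C6, C3, C2, C8 and C7 form a ring of six atoms, and its shape is endo, with the diene part s-cis. The diene is `C/[CH:1]=[CH:6]/[CH:3]=[CH:2]/CO`, with a methyl group on C1 and a hydroxymethyl group on C2. Its partner is `O=C[CH:7]=[CH2:8]`, where C7 bears the aldehyde group and C8 is the methylene end. Two bonds form: C1-C7 is a new bond, and C2-C8 is a new bond. Inside the diene, C1-C6 drops to a single bond and C3-C2 drops to a single bond, while C6-C3 rises to a double bond. In the other molecule, C7-C8 drops to a single bond. The product is `C[C@@H]1C=C[C@H](CO)C[C@@H]1C=O`, a cyclohexene.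

Now to the geometries. The saddle point and the minima on both sides were optimised at B3LYP-D3(BJ)/def2-SVP in the gas phase, and each other level is a single point on those structures. What is open, then? How high is the barrier at the geometry's own level? What do the other levels give for the same structures? By how much does each differ from the geometry's own level?

A convention comes before any energy: unless something else is named, an energy here is an electronic energy at B3LYP-D3(BJ)/def2-SVP in the gas phase, and a barrier is counted from the separated molecules.

For the climb from diene and aldehyde to the saddle point, with the saddle point and the minima on both sides kept as optimised at B3LYP-D3(BJ)/def2-SVP, the barrier in electronic energy above the separated molecules in the gas phase comes to 10.1 kcal/mol at B3LYP-D3(BJ)/def2-SVP, 16.2 kcal/mol at M06-2X/def2-TZVP and 17.1 kcal/mol at ωB97M-V/def2-TZVP.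

The reaction energies belong in a paragraph of their own. The geometry's own level has a reaction energy of -41.1 kcal/mol in electronic energy between the separate, relaxed molecules of the two sides at B3LYP-D3(BJ)/def2-SVP in the gas phase. Next stands a reaction energy of -40.9 kcal/mol in electronic energy between the separate, relaxed molecules of the two sides at M06-2X/def2-TZVP//B3LYP-D3(BJ)/def2-SVP in the gas phase. Then comes a reaction energy of -43.1 kcal/mol in electronic energy between the separate, relaxed molecules of the two sides at ωB97M-V/def2-TZVP//B3LYP-D3(BJ)/def2-SVP in the gas phase.

That leaves the shifts of the barrier against the geometry's own level, in the same order of levels. According to the calculation, in electronic energy in the gas phase, the change from B3LYP-D3(BJ)/def2-SVP to M06-2X/def2-TZVP//B3LYP-D3(BJ)/def2-SVP raises the barrier, counted from the separated molecules, by 6.1 kcal/mol. For the remaining level, in electronic energy in the gas phase, the change from B3LYP-D3(BJ)/def2-SVP to ωB97M-V/def2-TZVP//B3LYP-D3(BJ)/def2-SVP raises the barrier, counted from the separated molecules, by 6.9 kcal/mol.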